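`CCOC(=O)[C:8](=[O:5])[CH:6]=[C:10]=[O:4].FC(F)(F)[CH:2]=[O:1]`

An ethyl ester group sits on C8, next to the reacting oxygen O5, and a trifluoromethyl group sits on C2, the carbonyl carbon of the aldehyde, in this step: `CCOC(=O)[C:8](=[O:5])[CH:6]=[C:10]=[O:4].FC(F)(F)[CH:2]=[O:1]>>CCOC(=O)[C:8]1=[CH:6][C:10](=[O:4])[O:1][C@H:2](C(F)(F)F)[O:5]1`. The step drawn here, read from left to right, is a [4+2] cycloaddition of an alpha-oxoketene with a carbonyl compound to a 1,3-dioxin-4-one. The left side holds two molecules. One is `CCOC(=O)[C:8](=[O:5])[CH:6]=[C:10]=[O:4]`, an ethyl ester whose neighbouring ketone carbonyl, C8 and O5, is joined through C6 to the ketene carbon C10. The other is `[O:1]=[CH:2]C(F)(F)F`, trifluoroacetaldehyde, whose carbonyl is the pair C2 and O1. The right side holds one molecule, `CCOC(=O)[C:8]1=[CH:6][C:10](=[O:4])[O:1][C@H:2](C(F)(F)F)[O:5]1`, with a six-membered ring that contains two oxygens. Two bonds are new on that side. O5-C2 forms, tying the old ketone oxygen to the aldehyde carbon. C10-O1 forms, tying the ketene carbon to the aldehyde oxygen. No pair of bonded atoms on the left comes apart. C2-O1 drops to a single bond. O5-C8 drops to a single bond. C6-C10 drops to a single bond, and the cumulated double bonds at C10 are gone from the drawing. C8-C6 rises to a double bond, which places the ester group on a ring alkene carbon. C2 now stands between O1 and O5 as an acetal carbon, and the product is drawn with a defined configuration there. O1 is now the ring oxygen of a cyclic ester at C10. Everything here is at B3LYP-D3(BJ)/def2-SVP in the gas phase, the geometries and harmonic frequencies too; the class is one in which two molecules become one; each reaction energy is the difference between the separate, relaxed molecules of the two sides: what the product side has, less what the reactant side has. A correction of +4.7 kcal/mol leads from this step's reaction energy of -31.8 kcal/mol in electronic energy to -27.1 kcal/mol with zero-point energy. Joining two molecules into one turns part of their free motion into vibrations; each vibration holds zero-point energy even at absolute zero, and the product side carries more of that energy. For the 22,029 computed steps of whatever class in which two molecules become one, the largest with 28 non-hydrogen atoms, the correction has a median of +4.5 kcal/mol, and four in five lie between +3.4 kcal/mol and +5.6 kcal/mol; so a step of no known class is estimated by its electronic reaction energy plus 4.5 kcal/mol, with 1.1 kcal/mol as the margin. That margin comes from the classes counted, most of them cycloadditions, and holds less often outside them. Set apart as this class, 473 counted steps show a median correction of +5.1 kcal/mol, with +4.4 kcal/mol to +6.4 kcal/mol for four in five; the step told here stands inside that range. On a further step of the class the estimate of the reaction energy with zero-point energy is its electronic reaction energy plus 5.1 kcal/mol, give or take 1.3 kcal/mol, that range's farthest reach from its median; a margin here is on the correction alone, not on the reaction energy's own accuracy. Worked on this step, the rule by the count of molecules gives -27.3 kcal/mol; computed: -27.1 kcal/mol; 0.2 kcal/mol apart, inside the count's margin of 1.1 kcal/mol. With the class's median instead, -31.8 kcal/mol plus 5.1 kcal/mol makes -26.7 kcal/mol, 0.4 kcal/mol away from the computed -27.1 kcal/mol, inside the class's margin of 1.3 kcal/mol; of the two the rule by the count of molecules lands nearer.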